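`O=[C:1]1[CH:8]=[C:7](c2cccnc2)[C@H:4]1Cl`

Bond C1-C4 has to break in the step `O=[C:1]1[CH:8]=[C:7](c2cccnc2)[C@H:4]1Cl>>O=[C:1]=[CH:8]/[C:7](c1cccnc1)=[CH:4]\Cl`, and no two unconnected atoms have to join. As drawn, from left to right, this step is an electrocyclic ring opening of a cyclobutenone to a vinylketene. The reactant is drawn with a four-membered ring. Around that ring, C1 bears the carbonyl oxygen, C8 a hydrogen, C7 the pyridyl group, and C4 a hydrogen and the chlorine. The bond to be cut thus joins the carbonyl carbon to the carbon that holds the chlorine. C8-C7, drawn as the double bond of the ring, drops to a single bond in the product, while C1-C8 and C7-C4 each rise to a double bond. The carbon-oxygen bond at C1 is drawn double on both sides of the arrow. The chlorine stays on C4 and the pyridyl group on C7, so the open chain keeps every substituent of the ring.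

How far has C1-C4 stretched at the transition state, and how much of its bond order has gone? What has become of the three remaining ring bonds by then? Does charge shift on the two carbons that separate? Where between reactant and product does the transition state lie?

The stretch runs from a C1-C4 distance of 1.57 Å at the reactant end of the path to a C1-C4 distance of 2.16 Å at the transition state. By bond order is meant the Wiberg bond order in the IAO basis, by charge the IAO charge, at B3LYP-D3(BJ)/def2-SVP. C1-C4 stands at 61% of its change in bond order at the transition state, with a bond order of 0.38 for C1-C4. The three neighbouring ring bonds show a bond order of 1.35 for C1-C8, a bond order of 1.29 for C7-C4 and a bond order of 1.35 for C8-C7. The charges on the two separating carbons start from 0.37 e on C1 at the reactant end of the path and -0.15 e on C4. The path then brings 0.42 e on C1 at the transition state and -0.26 e on C4. As for its position on the path, this is a late transition state, and the path runs in one stage.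

How high does this saddle point stand? What follows is enthalpy at ωB97M-V/def2-TZVP on geometries from B3LYP-D3(BJ)/def2-SVP in the gas phase, with each barrier counted from the reactant at its lowest located minimum, wherever nothing else is named. The calculation gives a barrier of 32.8 kcal/mol in enthalpy above the reactant at its lowest located minimum at ωB97M-V/def2-TZVP//B3LYP-D3(BJ)/def2-SVP in the gas phase. Does a surrounding continuum change that height? The barrier, counted from the reactant at its lowest located minimum, rises by 1.4 kcal/mol on the way from the gas phase into the SMD (solvation model based on density) continuum model of toluene, at B3LYP-D3(BJ)/def2-SVP, in electronic energy. The barrier, counted from the reactant at its lowest located minimum, rises by 2.1 kcal/mol on the way from the gas phase into the SMD (solvation model based on density) continuum model of acetonitrile, at B3LYP-D3(BJ)/def2-SVP, in electronic energy. Where, finally, does the step end? The open chain stands at the close of the path with a reaction energy that comes to -1.0 kcal/mol in enthalpy between the reactant and the product, each at its lowest located minimum at ωB97M-V/def2-TZVP//B3LYP-D3(BJ)/def2-SVP in the gas phase.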